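Can you take me through this step between two ketenes, and tell me what its barrier is at each of two levels of theory?

Start with the groups on the reacting carbons, as the structures draw them: one ketene carries hydrogens alone at its end carbon, and the other carries a trimethylsilyl group there. The reaction as drawn is `O=[C:1]=[CH2:4].C[Si](C)(C)[CH:9]=[C:2]=O>>C[Si](C)(C)[C@@H:9]1[C:1](=O)[CH2:4][C:2]1=O`. As drawn, from left to right, this step is a [2+2] cycloaddition of two ketenes to a cyclobutane-1,3-dione.

One partner, `O=[C:1]=[CH2:4]`, is ketene itself, with no substituent. Its C4 is a methylene end bearing two hydrogens and double-bonded to C1, and C1 carries the oxygen by a second double bond. The other partner, `C[Si](C)(C)[CH:9]=[C:2]=O`, is trimethylsilylketene, built on the same chain of two double bonds. Its C9 bears one hydrogen and the silicon atom of the trimethylsilyl group, and its C2 carries the oxygen. So each molecule brings one carbon double-bonded to oxygen, C1 and C2, and one end carbon, C4 and C9.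

Two bonds form, and they pair the molecules crosswise. C4-C2 is a new bond, joining the methylene end of ketene to the oxygen-bearing carbon of its partner. C1-C9 is the other new bond, joining the oxygen-bearing carbon of ketene to the silicon-bearing carbon. The carbon-carbon double bonds change as well: C4-C1 drops to a single bond, and C9-C2 drops to a single bond.

New in the product is a four-membered ring of carbons, with C1 and C2 as ketone carbons, separated by C4 on one side and C9 on the other; C4 keeps its two hydrogens, and C9 keeps its hydrogen and the trimethylsilyl group.

The geometries come from B3LYP-D3(BJ)/def2-SVP; the barriers, electronic energies in the gas phase, count from the separated molecules. The barrier of this step: 22.2 kcal/mol at B3LYP-D3(BJ)/def2-SVP; 27.0 kcal/mol at ωB97M-V/def2-TZVP; the move, +4.8 kcal/mol. For that change the class's median is +4.6 kcal/mol over 99 steps computed alike; eight of ten lie between +3.6 kcal/mol and +5.9 kcal/mol; this step lies inside that span. In eight of ten or more of these steps the class's median, added to the barrier at B3LYP-D3(BJ)/def2-SVP, gave the barrier at ωB97M-V/def2-TZVP to within 1.3 kcal/mol: on a next step of the class computed alike allow for that much. For this step the sum is 26.8 kcal/mol and the barrier at ωB97M-V/def2-TZVP 27.0 kcal/mol: 0.2 kcal/mol apart, within the allowance; without the median added the miss is 4.8 kcal/mol; this step is one of the 99 steps counted.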